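Which bonds change in this step, and what barrier does the calculation give for it? The reactant `C[S:7][O:8][C@@H:2](C)[C:4]#[C:9]C1CCC1` carries a methyl group on S7, and S7 is joined through O8 to C2. C2 bears a hydrogen and a methyl group, is drawn as a stereocentre, and is bonded to C4 of the triple bond C4-C9, whose other end, C9, bears a cyclobutyl ring. The product is `C[S@:7](=[O:8])[C:9](C1CCC1)=[C:4]=[CH:2]C`.

The step drawn here, read from left to right, is a [2,3]-sigmatropic rearrangement of a propargylic sulfenate to an allenyl sulfoxide.

The reacting atoms S7, O8, C2, C4 and C9 form a ring of five atoms at the saddle point. The new bond C9-S7 joins the sulfur to the alkyne carbon that bears the cyclobutyl ring, and C2-O8 breaks, parting the oxygen from the carbon that bears the methyl group. O8-S7 rises to a double bond, C4-C2 rises to a double bond, and C9-C4 drops to a double bond. New in the product is the allene chain of C2, C4 and C9, with the sulfoxide sulfur S7 on C9 as a drawn stereocentre.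

Electronic energies in the gas phase, barriers from the reactant at its lowest located minimum; both levels on geometries from B3LYP-D3(BJ)/def2-SVP. 20.7 kcal/mol at B3LYP-D3(BJ)/def2-SVP, 14.7 kcal/mol at B3LYP-D3(BJ)/def2-TZVP: this step's barrier moves by -6.0 kcal/mol between the two. Computed alike, 138 steps of its class show a median move of -5.2 kcal/mol; eight of ten moves range from -6.1 kcal/mol to -4.3 kcal/mol: this step lies inside that span. For a next step of this class computed alike, add the class's median to its barrier at B3LYP-D3(BJ)/def2-SVP and allow 0.9 kcal/mol either way for the barrier at B3LYP-D3(BJ)/def2-TZVP: no fewer than eight of ten counted steps lay within the allowance. Left as it stands, this step's 20.7 kcal/mol at B3LYP-D3(BJ)/def2-SVP lies 6.0 kcal/mol from its barrier at B3LYP-D3(BJ)/def2-TZVP; the median puts the sum at 15.5 kcal/mol, a distance of 0.8 kcal/mol: within the allowance. The 138 steps counted include this step.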